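What can be read off the drawing before any number is asked for? In `C/[N+:6]([CH2-:1])=[CH:9]/[C:3](C)=O` the nitrogen N6 carries a methyl group and a formal positive charge. One of its carbons, C1, is a bare methylene end with the formal negative charge. The other, C9, bears one hydrogen and an acetyl group, whose carbonyl carbon is C3. In `N#CC[C:4]#[CH:8]` the triple bond runs between C4 and C8. C8 is the terminal carbon with only a hydrogen on it, and C4 carries the cyanomethyl group, which places the cyano group one saturated carbon away from the triple bond. Each molecule thus brings one substituted and one unsubstituted reacting carbon.

Which end can meet which? Two pairings are open. In `C/[N+:6]([CH2-:1])=[CH:9]/[C:3](C)=O.N#CC[C:4]#[CH:8]>>C[N:6]1[CH2:1][C:4](CC#N)=[CH:8][C@H:9]1[C:3](C)=O` C9-C8 forms and C1-C4 forms, and this is the path called substituted carbon at unsubstituted carbon, with `CC(=O)[C@@H]1C=C(CC#N)CN1C` as its product. In `C/[N+:6]([CH2-:1])=[CH:9]/[C:3](C)=O.N#CC[C:4]#[CH:8]>>C[N:6]1[CH2:1][CH:8]=[C:4](CC#N)[C@H:9]1[C:3](C)=O` C9-C4 forms and C1-C8 forms, and this is the path called substituted carbon at substituted carbon, with `C[C:3](=O)[C@@H:9]1[C:4](CC#N)=[CH:8][CH2:1][N:6]1C` as its product. On either path the triple bond between C4 and C8 becomes a ring double bond, and the double bond between N6 and C9 becomes a single bond. On the substituted carbon at substituted carbon path the carbons bearing the acetyl group and the cyanomethyl group end up bonded to each other, while on the other path C8 stands between them.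

What could one expect from these structures alone? The forecaster reasoned that C1 would stay the electron-rich end of the ylide. It reasoned that conjugation with the ketone would tame C9. The forecaster thought that the cyano group would activate the alkyne only mildly. The forecaster judged that C8 would be the electron-poor site of the alkyne, and that C4 would be shielded by its substituent. The best contact should then be C1 reaching for C8, the best donor carbon meeting the best acceptor carbon. The other pairing would force the tamed C9 onto C8 and send C1 toward the less electrophilic C4. The forecaster expected that the substituted carbon at substituted carbon path would have the lower barrier.

Unless something else is named, barriers are counted from the separated molecules and given in electronic energy, in the gas phase, at ωB97M-V/def2-TZVP//B3LYP-D3(BJ)/def2-SVP. The blind forecast that the substituted carbon at substituted carbon path would have the lower barrier does not hold: the barrier in electronic energy above the separated molecules at ωB97M-V/def2-TZVP//B3LYP-D3(BJ)/def2-SVP in the gas phase on the substituted carbon at substituted carbon path, 2.8 kcal/mol, and that on the substituted carbon at unsubstituted carbon path, 3.5 kcal/mol, are about the same.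

What geometry stands behind those two barriers? One saddle point shows lengths of 2.48 Å for C9-C8 and 2.32 Å for C1-C4 at the transition state of the substituted carbon at unsubstituted carbon path, and the other shows lengths of 2.55 Å for C9-C4 and 2.28 Å for C1-C8 at the transition state of the substituted carbon at substituted carbon path. In both transition states the carbonyl of the acetyl group is s-cis to the reacting double bond between N6 and C9.

Lengths are one measure, and a second one needs a definition: by bond order is meant the Wiberg bond order in the IAO basis, at B3LYP-D3(BJ)/def2-SVP. How far have the two forming bonds come on each path? The mean share of their change in bond order that the two forming bonds have made at the transition state of the substituted carbon at substituted carbon path, 23%, and that at the transition state of the substituted carbon at unsubstituted carbon path, 23%, are about the same. Is the work shared between the two bonds in the same way on both paths? The synchronicity at the transition state of the substituted carbon at unsubstituted carbon path, 0.87, is larger than that at the transition state of the substituted carbon at substituted carbon path, 0.80. And where do the saddle points stand on the way from the reactants to the products? The transition state is early in both paths.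

With the geometry in hand, does the energy gap single out one path? The barrier in electronic energy above the separated molecules at ωB97M-V/def2-TZVP//B3LYP-D3(BJ)/def2-SVP in the gas phase of the substituted carbon at unsubstituted carbon path and that of the substituted carbon at substituted carbon path lie 0.7 kcal/mol apart, which counts as about the same. The substituted carbon at substituted carbon path and the substituted carbon at unsubstituted carbon path lie too close to name a winner.

What of the two products, then? The reaction energy in electronic energy between the separate, relaxed molecules of the two sides at ωB97M-V/def2-TZVP//B3LYP-D3(BJ)/def2-SVP in the gas phase on the substituted carbon at substituted carbon path, -75.8 kcal/mol, is lower than that on the substituted carbon at unsubstituted carbon path, -74.3 kcal/mol.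

A sceptic's last question concerns the level used for the geometries: what do the same two barriers come to there? The barrier in electronic energy above the separated molecules at B3LYP-D3(BJ)/def2-SVP in the gas phase on the substituted carbon at substituted carbon path, -0.9 kcal/mol, is lower than that on the substituted carbon at unsubstituted carbon path, 0.4 kcal/mol.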